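`CC(C)C[N+:7]([BH3-:3])=[CH2:4]`

At the top of this step, how close has H3 come to C4? We write the reaction on the board: `CC(C)C[N+:7]([BH3-:3])=[CH2:4]>>CC(C)C[N:7]([BH2:3])[CH3:4]`. As drawn, from left to right, this step is a hydride shift from boron to carbon in the Lewis adduct of a borane and an imine. The step starts from the Lewis adduct of the borane and the imine, and the B-N bond stays; the saddle point and the path are computed here for that adduct alone, in the gas phase.

Let us read the drawing from the left. N7 carries a formal plus charge and B3 a formal minus charge. N7 holds the branched alkyl chain, B3, and a double bond to the methylene end, C4. B3 carries H3 and two further hydrogens. B3 and C4 both sit on N7, so H3 crosses between two neighbours of one nitrogen. On the right, C4 has become a methyl group and both formal charges are gone. H3-C4 forms, B3-H3 breaks, and C4-N7 drops to a single bond.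

That leaves us with questions. What moves at the saddle point? How much has each bond changed there? Does charge shift between the atoms? And how high is the climb?

We begin with the motion: the calculation finds a single imaginary frequency of 325i cm-1 at the saddle point. H3-C4 makes up 99% of the stretching of the two forming and breaking bonds in the imaginary mode, and B3-H3 makes up 1% of the stretching of the two forming and breaking bonds in the imaginary mode. The optimised structure there has lengths of 2.07 Å for H3-C4 and 1.25 Å for B3-H3 at the transition state. For comparison, we put up a B3-H3 distance of 1.22 Å at the reactant end of the path and an H3-C4 distance of 1.10 Å at the product end of the path.

Now the progress of each bond. The bond orders are of Wiberg's kind, in the IAO basis and the charges are IAO charges, at B3LYP-D3(BJ)/def2-SVP. H3-C4 stands at 7% of its change in bond order at the transition state, and B3-H3 stands at 13% of its change in bond order. Where on the path are we, then? The saddle point is early, and the path runs in one stage.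

Has charge reached C4 by this point? We set -0.09 e on C4 at the reactant end of the path beside 0.00 e on C4 at the transition state. For boron, the pair is -0.35 e on B3 at the reactant end of the path and -0.27 e on B3 at the transition state.

Next comes the height. Unless something else is named, an energy here is an electronic energy at ωB97M-V/def2-TZVP on geometries from B3LYP-D3(BJ)/def2-SVP in the gas phase and a barrier is counted from the minimum at the reactant end of the path. The climb comes out as a 27.5 kcal/mol barrier above the minimum at the reactant end of the path, in electronic energy at ωB97M-V/def2-TZVP//B3LYP-D3(BJ)/def2-SVP in the gas phase.

Where does the step end? The calculation arrives at a -30.9 kcal/mol reaction energy between the minima at the two ends of the path, in electronic energy at ωB97M-V/def2-TZVP//B3LYP-D3(BJ)/def2-SVP in the gas phase.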